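Question: for the step `C[CH:9]([CH:8]=O)[CH2:1][N:5](N)N>>C[CH:9]=[CH2:1].N[N:5](N)[CH:8]=O`, how high is the barrier, how long are N5-C8 and C9-C8 at the transition state, and where on the path does the transition state lie?

On seeing the structures, the forecaster thought of a formyl group handed from carbon to nitrogen within a small ring. In the reactant `C[CH:9]([CH:8]=O)[CH2:1][N:5](N)N` the formyl carbon C8 sits on C9, C9 is bonded to the methylene carbon C1, and C1 carries N5 with its two amino groups. The products are `[CH2:1]=[CH:9]C` and `N[N:5](N)[CH:8]=O`. N5-C8 forms, C9-C8 breaks, C1-N5 breaks, and C9-C1 rises to a double bond. The reacting atoms C8, C9, C1 and N5 close a ring of four atoms at the transition state.

The forecaster reasoned that such a small ring would lack the comfortable geometry of a wider cyclic array. It reasoned that the two amino groups should make N5 a good nucleophile toward the carbonyl carbon. The forecaster argued that the methyl group on C9 should stabilise the developing double bond. It thought that the carbonyl oxygen could take up electron density as the nitrogen approaches, so that the cost should come out below that of a plain thermal four-centre shift. Even with this help, the forecaster expected a high barrier, since two bonds would have to break and one to form in the small ring with charge separation. For the geometry, the forecaster pictured the bond from C9 to the formyl carbon as stretched past the point of being half broken. It expected the new bond from nitrogen to the formyl carbon to be still fairly long. The bond from C1 to nitrogen was expected to lengthen in concert with these. The forecaster assumed a strong thermodynamic pull from the amide-like product and a joint motion of all three bonds, and it concluded that the transition state should be central.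

Now the calculation, beginning with the geometry of the saddle point, which is marked by a single imaginary frequency of 642i cm-1. The new bond is the place to start: the optimised structure has N5-C8 at 1.58 Å at the transition state, on the way to N5-C8 at 1.36 Å at the product end of the path. The blind forecast of 1.90 Å for N5-C8 at the transition state is 0.32 Å longer than the calculated value. The bond that releases the formyl group starts with C9-C8 at 1.52 Å at the reactant end of the path, and the saddle point shows C9-C8 at 2.03 Å at the transition state. On this second distance, the forecast of 2.10 Å for C9-C8 is 0.07 Å longer than the calculated value and counts as a hit. The third bond of the ring goes from C1-N5 at 1.46 Å at the reactant end of the path to C1-N5 at 1.94 Å at the transition state.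

How far have the bonds come at this point? A word on terms: by bond order is meant the Wiberg bond order in the IAO basis, by charge the IAO charge, at B3LYP-D3(BJ)/def2-SVP. For the new bond, N5-C8 has covered 63% of the way to its product bond order at the transition state. For the two bonds that break, C9-C8 has covered 57% of the way to its product bond order, and C1-N5 has covered 56% of the way to its product bond order. The alkene bond in the making shows a bond order of 1.32 for C9-C1. Over the whole set, on average the three forming and breaking bonds stand at 59% of their change in bond order, and the analysis yields a synchronicity of 0.96 at the transition state. As to the course of the path, the path has a single stage, and along the path C9-C8 and C1-N5 change together. Regarding the place of the saddle point on the path, the blind forecast that the transition state would be central holds: this is a central transition state.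

The energy remains. By convention, what follows is electronic energy at ωB97M-V/def2-TZVP on geometries from B3LYP-D3(BJ)/def2-SVP in the gas phase wherever nothing else is named, with each barrier counted from the minimum at the reactant end of the path. Between the two ends the calculation finds a reaction energy in electronic energy between the minima at the two ends of the path at ωB97M-V/def2-TZVP//B3LYP-D3(BJ)/def2-SVP in the gas phase that comes to 0.9 kcal/mol. At this level and between these minima the step is nearly thermoneutral, less favourable than the forecaster's guess of a strong thermodynamic pull. The geometry level itself gives a barrier of 53.2 kcal/mol in electronic energy above the minimum at the reactant end of the path at B3LYP-D3(BJ)/def2-SVP in the gas phase. The climb to the four-membered saddle point comes out as a barrier of 57.0 kcal/mol in electronic energy above the minimum at the reactant end of the path at ωB97M-V/def2-TZVP//B3LYP-D3(BJ)/def2-SVP in the gas phase. The blind forecast of 52.0 kcal/mol for the barrier in electronic energy above the minimum at the reactant end of the path at ωB97M-V/def2-TZVP//B3LYP-D3(BJ)/def2-SVP in the gas phase lies 5.0 kcal/mol under the calculated value.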